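Which bonds have to be made and broken in the step `C[Si](C)(C)[N:3]=[N+:2]=[N-:8].Br[C:7]#[CH:6]>>C[Si](C)(C)[n:3]1[n:2][n:8][c:7](Br)[cH:6]1`, how high is its barrier, and where does this step stand among its like?

The step drawn here, read from left to right, is a 1,3-dipolar cycloaddition of an azide to an alkyne.

N3-C6 and N8-C7 are the two bonds that have to be made. No bond breaks outright: N3-N2, N2-N8 and C6-C7 each stay between the same two atoms and give up bond order.

The azide `C[Si](C)(C)[N:3]=[N+:2]=[N-:8]` is trimethylsilyl azide, a chain of three nitrogen atoms, N3, N2 and N8, with a silicon atom on N3 that carries three methyl groups. As drawn, N3-N2 and N2-N8 are both double bonds, N2 bears a formal positive charge and N8 a formal negative charge. N8 is the bare end of the chain, bonded to N2 alone.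

The alkyne `[CH:6]#[C:7]Br` is bromoethyne, two carbon atoms joined by the triple bond C6-C7. C7 bears the bromine atom and C6 the one hydrogen atom.

The pairing as drawn joins the silyl-bearing nitrogen N3 to the hydrogen-bearing carbon C6, and the bare nitrogen N8 to the bromine-bearing carbon C7. At the saddle point the reacting atoms N3, N2, N8, C7 and C6 form a ring of five atoms.

The product `C[Si](C)(C)[n:3]1[cH:6][c:7](Br)[n:8][n:2]1` is a triazole, its ring closed by the new bonds N3-C6 and N8-C7. N3 now bears the trimethylsilyl group, C7 the bromine atom and C6 its hydrogen atom, while N2 and N8 carry no substituent and the formal charges of the azide are gone.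

Electronic energies in the gas phase, barriers from the separated molecules; both levels on geometries from B3LYP-D3(BJ)/def2-SVP.

At B3LYP-D3(BJ)/def2-SVP this step's barrier is 17.4 kcal/mol, at B3LYP-D3(BJ)/def2-TZVP 20.6 kcal/mol: a move by +3.2 kcal/mol.

In its class, 125 steps computed alike, the same change comes to +3.6 kcal/mol in the median and to between +3.0 kcal/mol and +4.8 kcal/mol in eight of ten: this step lies inside that span.

The barrier at B3LYP-D3(BJ)/def2-SVP with the class's median added came within 1.2 kcal/mol of the barrier at B3LYP-D3(BJ)/def2-TZVP in eight of ten or more of these steps: allow for as much on a next step of the class.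

Tried on this step: 21.0 kcal/mol expected, 20.6 kcal/mol found at B3LYP-D3(BJ)/def2-TZVP: off by 0.4 kcal/mol, inside the allowance.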